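A: Read the groups off the drawing: `C([C@H]1O[C@H]([C@]([C@@H]1O)(C)O)c1cc(c2n1ncnc2N)[C:6]#[CH:3])O.[N+:8](=[N-:1])=[N:7]C1CCCCC1>>Nc1c2n(ncn1)c(cc2-[c:6]1[cH:3][n:7]([n:8][n:1]1)C1CCCCC1)[C@@H]1O[C@H](CO)[C@@H](O)[C@]1(O)C`. The alkyne carbon C3 bears one hydrogen. Its neighbour C6 bears the fused bicyclic ring, which also carries an amino group and a five-membered ring with oxygen in it. In the azide, N7 bears the cyclohexyl ring, N8 is the central nitrogen and N1 is the terminal one.

B: Which bonds have to form?

A: Two bonds form: C3-N7 and C6-N1. In kind, the step is a cycloaddition of an azide to a terminal alkyne that gives the 1,4-triazole.

B: What would one expect for the barrier from the structures?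

A: The forecaster was shown the drawings, the bonds that change, the method and what was asked, and no number. The forecaster judged that bending the azide and both alkyne carbons should be the main cost. It expected orbital overlap to repay that cost only in part. It expected the cyclohexyl group to change little. The forecaster thought conjugation of the fused ring with the alkyne should lower the barrier slightly. It reasoned that contact between the partners in the gas phase should help as well.

B: And the two forming bonds?

A: The forecaster expected C3-N7 to be the shorter bond because the terminal carbon should be able to approach closely. It expected C6-N1 to be longer because the ring on C6 should encumber that carbon and stabilise it by conjugation.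

B: What does the transition state look like?

A: The optimised structure has C3-N7 measuring 2.08 Å and C6-N1 at 2.23 Å in the transition state. The guess of 2.06 Å for C3-N7 came out 0.02 Å too short. The forecast of 2.20 Å for C6-N1 proved 0.03 Å too short.

B: And in the product?

A: The triazole ring has a C3-N7 distance of 1.35 Å at the end of the path and C6-N1 at 1.36 Å at the path's end.

B: How far have the bonds changed at the transition state?

A: GFN2-xTB yielded the Wiberg bond orders and the charges. The calculation gives C3-N7 with a bond order of 0.28 in the transition state and C6-N1 with a bond order of 0.23. On the alkyne and the azide, the same structure has C3-C6 with a bond order of 2.52, N7-N8 with a bond order of 1.48 and N8-N1 with a bond order of 2.08.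

B: How high does the barrier lie?

A: The neural network potential OrbMol v2 provided both energies and geometries. The potential approximates ωB97M-V with def2-TZVPD. A small network taught on related steps at the potential's target DFT level corrected geometries and energies alike. Gas-phase electronic energy is meant, counted from the isolated molecules. The calculation shows an activation barrier of 19.5 kcal/mol. The blind guess of 18.0 kcal/mol for the barrier lay 1.5 kcal/mol too low. The barrier comes from a single starting conformer.

B: And what is the balance of the whole step?

A: The step has a -78.8 kcal/mol reaction energy, between the separate, relaxed molecules of the two sides. A hydrogen bond that is not drawn joins a hydrogen on nitrogen to N1 at the end.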